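A: Start from the drawing, `C/[CH:4]=[CH:6]\[CH2:8][O:7]/[CH:1]=[CH:5]/c1cccnc1`. O7 links the methylene C8 to the vinyl carbon C1. C5 carries the pyridyl ring, C4 a methyl group.
B: And the changes?
A: C5-C4 forms and O7-C8 breaks. C1-O7 rises to a double bond, which gives the aldehyde of `C[C@H:4]([CH:6]=[CH2:8])[C@@H:5](c1cccnc1)[CH:1]=[O:7]`. C8-C6 rises to a double bond as well. C5-C1 drops to a single bond, and C6-C4 drops to a single bond. At the transition state the reacting atoms form a ring of six atoms, a chair.
B: What would one expect for the energies?
A: The forecaster reasoned that gaining a carbonyl group should make the step clearly downhill. It reasoned that the pyridyl ring would give up its conjugation with the vinyl double bond, so the release of energy should be moderated. The forecaster thought that this conjugation would be only partly kept at the saddle point, which should push the barrier up somewhat. The methyl group on the cis double bond was expected to sit pseudoaxially and add a small penalty. The forecaster judged that the pyridine nitrogen might offset a part of this.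
B: Fix the convention.
A: Here it is: unless something else is named, an energy here is an electronic energy at ωB97M-V/def2-TZVP on geometries from B3LYP-D3(BJ)/def2-SVP in the gas phase, and a barrier is counted from the reactant at its lowest located minimum. The saddle point then stands for a barrier of 31.2 kcal/mol in electronic energy above the reactant at its lowest located minimum at ωB97M-V/def2-TZVP//B3LYP-D3(BJ)/def2-SVP in the gas phase.
B: How does that sit with the estimate?
A: The blind forecast of 31.0 kcal/mol for the barrier in electronic energy above the reactant at its lowest located minimum at ωB97M-V/def2-TZVP//B3LYP-D3(BJ)/def2-SVP in the gas phase lies 0.2 kcal/mol under the calculated value and counts as a hit.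
B: Now change the kind of energy.
A: With zero-point energy the climb becomes a barrier of 29.7 kcal/mol in electronic energy with zero-point energy above the reactant at its lowest located minimum at ωB97M-V/def2-TZVP//B3LYP-D3(BJ)/def2-SVP in the gas phase. The enthalpy of activation is the difference in enthalpy between the transition state and the reactant, that is, the electronic energy with zero-point and thermal terms. For the enthalpy, going from electronic energy to enthalpy at B3LYP-D3(BJ)/def2-SVP in the gas phase lowers the barrier, counted from the reactant at its lowest located minimum, by 2.0 kcal/mol.
B: And free energy?
A: The harmonic treatment yields a barrier of 32.2 kcal/mol in free energy (harmonic, 1 atm) above the reactant at its lowest located minimum at ωB97M-V/def2-TZVP//B3LYP-D3(BJ)/def2-SVP in the gas phase. Treating the low modes after Grimme leaves a barrier of 31.0 kcal/mol in free energy (low modes after Grimme, 1 atm) above the reactant at its lowest located minimum at ωB97M-V/def2-TZVP//B3LYP-D3(BJ)/def2-SVP in the gas phase. At the other standard state the calculation has a barrier of 31.0 kcal/mol in free energy (low modes after Grimme, 1 M) above the reactant at its lowest located minimum at ωB97M-V/def2-TZVP//B3LYP-D3(BJ)/def2-SVP in the gas phase.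
B: Which other starting point is there?
A: The end of the path, from which one finds a barrier of 30.0 kcal/mol in electronic energy above the minimum at the reactant end of the path at ωB97M-V/def2-TZVP//B3LYP-D3(BJ)/def2-SVP in the gas phase.
B: That leaves the reaction energy.
A: The blind forecast of -13.0 kcal/mol for the reaction energy in electronic energy between the separate, relaxed molecules of the two sides at ωB97M-V/def2-TZVP//B3LYP-D3(BJ)/def2-SVP in the gas phase lies 2.0 kcal/mol over the calculated value and counts as a hit.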